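The forecaster could see the two drawn structures, the list of bonds that change, and the method to be used; it could see no energy, no length and no bond order. The reactant `C/[CH:2]=[C:9](O)\N=[C:5](\N)[O:4]N` is an open chain in which the double bond between C2 and C9 is linked through a nitrogen atom to the carbon-nitrogen double bond at C5. C9 bears a hydroxyl group, and C5 bears an amino group and the aminooxy group bound through O4. In the product `C[CH:2]([O:4]N)[C:9]1(O)N=[C:5]1N` that aminooxy group stands on C2, and C9, C5 and the nitrogen atom between them make up a three-membered ring. Three bonds have to change. C5-O4 breaks. C2-O4 forms. C5-C9 forms and closes the ring. The reacting atoms C2, C9, C5 and O4 make up a ring of four atoms at the transition state.

The forecaster reasoned that the reactant is a conjugated chain held in place by its hydroxyl and amino groups, and that the product would give up much of this conjugation for an unfavourable small ring. It judged the aminooxy group to be a poor leaving group on C5. The forecaster argued that the chain would have to coil to bring the reacting atoms within reach, and that the conjugation would be lost while the new bonds were still weak. From this it expected a very high barrier. The forecaster held that the product would be the less stable end, so the transition state should be late. The forecaster thought that the two carbon atoms are kept close by the short chain, so the ring closure should advance more readily than the reach of C2 toward O4. The new carbon-oxygen contact should therefore be the longer of the two forming bonds.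

For the geometry of the saddle point the calculation gives lengths of 1.63 Å for C5-C9 and 2.13 Å for C2-O4 and 1.96 Å for C5-O4 at the transition state. On how these bonds share the change, the bond orders are of Wiberg's kind, in the IAO basis and the charges are IAO charges, at B3LYP-D3(BJ)/def2-SVP. By that measure C5-C9 has covered 62% of the way to its product bond order at the transition state, while C2-O4 has covered 35% of the way to its product bond order. The breaking bond is described in the same way: C5-O4 has covered 66% of the way to its product bond order. On the whole, the three forming and breaking bonds have made 54% of their change in bond order on average, and the path has a single stage. The energies come next, and what follows is electronic energy at ωB97M-V/def2-TZVP on geometries from B3LYP-D3(BJ)/def2-SVP in the gas phase wherever nothing else is named, with each barrier counted from the minimum at the reactant end of the path. The calculation gives a 91.3 kcal/mol barrier in electronic energy above the minimum at the reactant end of the path at ωB97M-V/def2-TZVP//B3LYP-D3(BJ)/def2-SVP in the gas phase. Between the two ends it gives a reaction energy of 27.6 kcal/mol in electronic energy between the minima at the two ends of the path at ωB97M-V/def2-TZVP//B3LYP-D3(BJ)/def2-SVP in the gas phase.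

The verdicts can now be taken guess by guess. On the height of the climb, the blind forecast of 52.0 kcal/mol for the barrier in electronic energy above the minimum at the reactant end of the path at ωB97M-V/def2-TZVP//B3LYP-D3(BJ)/def2-SVP in the gas phase came out 39.3 kcal/mol too low. On the place of the saddle point along the path, the blind forecast that the transition state would be late does not hold: the transition state is central. On the ring-closing bond, the blind forecast of 1.95 Å for C5-C9 at the transition state came out 0.32 Å too long. On the new bond to oxygen, the forecast of 2.05 Å for C2-O4 came out 0.08 Å too short, which counts as a hit.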